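`Fc1ccc([C:6]#[CH:5])cc1.C[S:4][OH:8]>>C[S@:4](/[CH:5]=[CH:6]/c1ccc(F)cc1)=[O:8]`

`FC(F)(F)[C:6]#[CH:5].C[S:4][OH:8]>>C[S@@:4](/[CH:5]=[CH:6]/C(F)(F)F)=[O:8]`

One class holds both reactions shown: taken from left to right as drawn, either one is a syn addition of a sulfenic acid to an alkyne over five centres, giving the vinyl sulfoxide.

One group separates the two reactions: the group on C6 is a 4-fluorophenyl ring in the 4-fluorophenyl member and a trifluoromethyl group in the trifluoromethyl member. In the 4-fluorophenyl member, C6 is bonded to a ring carbon, and the fluorine stands on the ring carbon opposite it; in the trifluoromethyl member, C6 is bonded to the carbon that bears three fluorines. The left-hand side of each reaction holds two molecules: a terminal alkyne, in which C5 bears a hydrogen and is triply bonded to C6, and the sulfenic acid, in which S4 bears a methyl group and O8, and O8 bears H8. The right-hand side of each is one molecule, the vinyl sulfoxide. In both members the new bonds are C6-H8 and C5-S4, and O8-H8 is lost. C6-C5 drops to a double bond. The sulfur-oxygen bond, single on the left-hand side, is drawn double on the right-hand side. The changed group sits directly on C6, an atom whose bonds change, on both sides of the reaction.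

The level B3LYP-D3(BJ)/def2-SVP and the gas phase are common to the four reaction energies; right-hand side less left-hand side, taken between the separate, relaxed molecules of the two sides: that is either member's reaction energy; two reaction energies within 1.0 kcal/mol of each other are too close to call; otherwise the more negative one is named as the lower; structures are not part of the comparison: reactants and products are those of B3LYP-D3(BJ)/def2-SVP, and so are the harmonic frequencies; the conditions behind a free energy are an ideal gas at 1 atm for each molecule, and 298.15 K; where two molecules become one, the free motion of two is traded for vibration in one, and the entropy so lost puts the reaction energy in free energy above the electronic one.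

The 4-fluorophenyl member has a reaction energy of -26.3 kcal/mol in electronic energy, the trifluoromethyl member one of -32.3 kcal/mol, so that the trifluoromethyl member lies 6.0 kcal/mol lower.

In free energy the reaction energy of the 4-fluorophenyl member is -11.8 kcal/mol and that of the trifluoromethyl member -18.0 kcal/mol; the trifluoromethyl member's reaction energy is the lower of the two, by 6.2 kcal/mol.

The trifluoromethyl member's reaction energy less the 4-fluorophenyl member's equals the energy of an exchange on paper, in which the trifluoromethyl member's reaction runs forwards and the 4-fluorophenyl member's backwards.

As the kind of energy changes, the 4-fluorophenyl member's reaction energy shifts by +14.5 kcal/mol, the trifluoromethyl member's by +14.3 kcal/mol; that takes the difference from -6.0 kcal/mol to -6.2 kcal/mol: a change of 0.2 kcal/mol.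

For this class the count runs over 279 pairs, which draw on 200 reactions: signs aside, the median is 14.5 kcal/mol for a reaction energy's shift and 0.4 kcal/mol for a difference's change, and 0.7 kcal/mol bounds the change in eight pairs out of ten; 191 pairs can be ranked in electronic energy, and in free energy the ranking is unchanged in 178, reversed in none and lost, as too close, in 13; this pair is one of the pairs counted for the class.

On a further pair from this class, take the difference as it stands in electronic energy and use that value in free energy: eight pairs out of ten stay within 0.7 kcal/mol; in 178 of the 191 ranked pairs the lower member stays the same; for a single reaction energy the median shift is 14.5 kcal/mol: at least twice a difference's 0.4 kcal/mol; whether the harmonic treatment is right in itself, these counts do not say.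

Carried over unchanged, this pair's difference would be off by 0.2 kcal/mol, within the 0.7 kcal/mol allowed; the trifluoromethyl member stays the lower member, in electronic energy and in free energy.

How often such an estimate holds was counted on some computed cases of the class; for further cases it may hold less often.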